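I start from the bonds in `c1ccc(CC[C:2]#[CH:6])cc1.C1CO[BH:4]O1>>c1ccc(CC[C:2](=[CH2:6])[B:4]2OCCO2)cc1`: C2-B4 has to form, C6-H4 has to form, and B4-H4 has to break. That makes two bonds made and one lost. C2-C6 is drawn triple on the left and double on the right.

Now the atoms. C2 is the inner alkyne carbon, and it carries the chain of two methylene groups that ends in the phenyl ring. C6 is the terminal carbon, and it already holds one hydrogen. In the product C2 bears the boron, and C6 bears two hydrogens, its own and the former H4. So the boron goes to the inner carbon and the hydrogen it gave up goes to the outer one. The five-membered ring around boron, with its two oxygens and two carbons, is drawn alike on both sides. The phenyl ring is drawn alike too. I leave both alone.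

The step drawn here, read from left to right, is a hydroboration of an alkyne by a free monomeric borane, boron and hydrogen adding to one side over four centres.

How high is the saddle point of this step? Does that height stay one number when the method changes? Where does the path end? I take these in that order, one at a time.

What follows is electronic energy at ωB97M-V/def2-TZVP on geometries from B3LYP-D3(BJ)/def2-SVP in the gas phase, with each barrier counted from the separated molecules, wherever nothing else is named. The calculation gives a barrier of 33.1 kcal/mol at ωB97M-V/def2-TZVP//B3LYP-D3(BJ)/def2-SVP in the gas phase, in electronic energy, above the separated molecules.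

Now the second question. Which values appear when the structures stay put and only the method for the energy changes? With the saddle point and the minima on both sides kept as optimised at B3LYP-D3(BJ)/def2-SVP, the barrier in electronic energy above the separated molecules in the gas phase comes to 30.4 kcal/mol at B3LYP-D3(BJ)/def2-SVP, 38.6 kcal/mol at B3LYP/6-31G(d), 32.7 kcal/mol at B3LYP-D3(BJ)/6-31G(d), 33.5 kcal/mol at ωB97X-D/def2-TZVP and 33.1 kcal/mol at ωB97M-V/def2-TZVP.

I take the gaps one at a time, each against the level that made the geometries. I note one straight away: going from B3LYP-D3(BJ)/def2-SVP to B3LYP/6-31G(d)//B3LYP-D3(BJ)/def2-SVP, in electronic energy in the gas phase, raises the barrier, counted from the separated molecules, by 8.2 kcal/mol. I write the next beside it: going from B3LYP-D3(BJ)/def2-SVP to B3LYP-D3(BJ)/6-31G(d)//B3LYP-D3(BJ)/def2-SVP, in electronic energy in the gas phase, raises the barrier, counted from the separated molecules, by 2.3 kcal/mol. Then comes the third: going from B3LYP-D3(BJ)/def2-SVP to ωB97X-D/def2-TZVP//B3LYP-D3(BJ)/def2-SVP, in electronic energy in the gas phase, raises the barrier, counted from the separated molecules, by 3.1 kcal/mol.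

Last question: where does the step lead, once the new bonds stand and B4-H4 is gone?

The step has a reaction energy of -42.2 kcal/mol at B3LYP-D3(BJ)/def2-SVP in the gas phase, in electronic energy, between the minima at the two ends of the path. It also has a reaction energy of -40.3 kcal/mol at ωB97M-V/def2-TZVP//B3LYP-D3(BJ)/def2-SVP in the gas phase, in electronic energy, between the minima at the two ends of the path.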